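Two bonds have to be made and two broken in `CC(N)(C[CH2:9][CH2:8][OH:2])[C:1](O)=[O:5]>>CC1(N)C[CH2:9][C:1]1(O)[OH:5].[O:2]=[CH2:8]`. C9-C1 and O5-H2 are the new bonds; C8-C9 and O2-H2 are lost. In the same step C8-O2 rises to a double bond and C1-O5 drops to a single bond.

What do these changes do to the structures? In the reactant `CC(N)(C[CH2:9][CH2:8][OH:2])[C:1](=[O:5])O`, one carbon bears a methyl group, an amino group, the acid carbon C1 and a three-carbon chain that ends in C8 with its hydroxyl oxygen O2. C9 stands next to C8 in that chain. Joining C9 to C1 closes a ring of four carbons in `CC1(N)C[CH2:9][C:1]1(O)[OH:5]`, where C1 carries two hydroxyl groups; C8 and O2 depart as `C=O`.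

At which level were the structures found? The saddle point and the minima on both sides were optimised at B3LYP-D3(BJ)/def2-SVP, and at that saddle point the reacting atoms C1, O5, H2, O2, C8 and C9 form a ring of six atoms. The levels M06-2X/def2-TZVP and ωB97M-V/def2-TZVP enter as single points on those geometries. Two questions stand open: how high is the barrier at each level, and by how much does each single-point level differ from the level of the geometries? What follows is electronic energy at B3LYP-D3(BJ)/def2-SVP in the gas phase wherever nothing else is named, with each barrier counted from the minimum at the reactant end of the path.

How high is the barrier, then? Starting from the optimisation itself, the calculation gives a 75.3 kcal/mol barrier in electronic energy above the minimum at the reactant end of the path at B3LYP-D3(BJ)/def2-SVP in the gas phase. Next stands an 80.4 kcal/mol barrier in electronic energy above the minimum at the reactant end of the path at M06-2X/def2-TZVP//B3LYP-D3(BJ)/def2-SVP in the gas phase. The remaining single point yields an 80.6 kcal/mol barrier in electronic energy above the minimum at the reactant end of the path at ωB97M-V/def2-TZVP//B3LYP-D3(BJ)/def2-SVP in the gas phase.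

What separates the two ends of the path? The level of the geometries returns a reaction energy of 35.8 kcal/mol in electronic energy between the minima at the two ends of the path at B3LYP-D3(BJ)/def2-SVP in the gas phase. Next stands a reaction energy of 36.0 kcal/mol in electronic energy between the minima at the two ends of the path at M06-2X/def2-TZVP//B3LYP-D3(BJ)/def2-SVP in the gas phase. The remaining single point yields a reaction energy of 34.4 kcal/mol in electronic energy between the minima at the two ends of the path at ωB97M-V/def2-TZVP//B3LYP-D3(BJ)/def2-SVP in the gas phase.

By how much does each single-point barrier differ from that of the geometries' level? Set against B3LYP-D3(BJ)/def2-SVP, M06-2X/def2-TZVP//B3LYP-D3(BJ)/def2-SVP raises the barrier, counted from the minimum at the reactant end of the path, by 5.2 kcal/mol, both in electronic energy in the gas phase. For the remaining single point, set against B3LYP-D3(BJ)/def2-SVP, ωB97M-V/def2-TZVP//B3LYP-D3(BJ)/def2-SVP raises the barrier, counted from the minimum at the reactant end of the path, by 5.3 kcal/mol, both in electronic energy in the gas phase.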